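The forecaster could see the two structures, the bonds that change, the level and the medium. It could see no number of the calculation.

What is drawn? The step is `C[C@:8](c1cccc(Cl)c1)([CH2:5][CH:4]=[CH2:1])[CH:9]=[CH2:3]>>C/[C:8](c1cccc(Cl)c1)=[CH:9]\[CH2:3][CH2:1][CH:4]=[CH2:5]`. As drawn, from left to right, this step is a Cope rearrangement.

In the reactant C8 carries a methyl group, a chlorophenyl ring, a vinyl group made of C9 and C3, and an allyl group made of C5, C4 and C1. C5-C8 breaks and C1-C3 forms. C1-C4 and C9-C3 each drop to a single bond, and C4-C5 and C8-C9 each rise to a double bond. In the product C8 keeps the methyl group and the ring and is doubly bonded to C9. At the transition state the six atoms of the ring lie roughly as in the boat form of cyclohexane.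

What lengths would these structures give? The forecaster reasoned that the aryl group on C8 would stabilize partial radical character as C5-C8 loosens. It expected the breaking bond to be well elongated. The forecaster thought that the fully substituted C8 would help that stretch too. The forecaster expected the forming bond between C1 and C3 to be comparatively tight, with no such stabilization at those two ends. It concluded that the boat should be unsymmetric.

Where on the path would the transition state stand? The forecaster expected the electronic reorganization to stop near the middle, in a central transition state.

How high would the barrier be? The forecaster reasoned that a boat would pay a penalty over a chair; it expected no special interaction here to recover that penalty. It expected the barrier of a substituted chair path plus that penalty.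

How long is the breaking bond? The path opens with C5-C8 at 1.56 Å at the reactant end of the path. The optimised saddle point has C5-C8 at 2.32 Å at the transition state. The forecast of 2.35 Å for C5-C8 came out 0.03 Å too long, which counts as a hit.

And the forming bond? The same structure holds C1-C3 at 2.37 Å. The forecast of 2.05 Å for C1-C3 came out 0.32 Å too short. The path ends with C1-C3 at 1.55 Å at the product end of the path.

How far has each bond come at the saddle point? For this question, bond orders are Wiberg bond orders in the IAO basis and charges are IAO charges, at B3LYP-D3(BJ)/def2-SVP. The forming bond shows a C1-C3 bond order of 0.31 at the transition state, and the breaking bond shows a C5-C8 bond order of 0.34. Of the four bonds that change between single and double as drawn, the saddle point has a C4-C5 bond order of 1.47 and a C8-C9 bond order of 1.36, next to a C1-C4 bond order of 1.51 and a C9-C3 bond order of 1.55. C1-C3 has covered 31% of the way to its product bond order, while C5-C8 has covered 65% of the way to its product bond order. At the transition state, C5-C8 is further along than C1-C3. On the course of the change, the path has a single stage, and along the path C5-C8 changes before C1-C3. The structure has a synchronicity of 0.66 at the transition state. The two forming and breaking bonds have made 48% of their change in bond order on average at the transition state. The blind forecast that the transition state would be central holds: this is a central transition state.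

Where does the charge sit on the carbons of the breaking bond? For C8 the path has a charge of 0.04 e on C8 at the reactant end of the path and then a charge of 0.02 e on C8 at the transition state. For C5 it has a charge of -0.23 e on C5 at the reactant end of the path and then a charge of -0.27 e on C5 at the transition state.

What does the step cost? Here the level is ωB97M-V/def2-TZVP//B3LYP-D3(BJ)/def2-SVP in the gas phase, energies are told in free energy (low modes after Grimme, 1 atm) and a barrier is measured from the minimum at the reactant end of the path, save where something else is named. The balance of the whole step is a -4.3 kcal/mol reaction energy in free energy (low modes after Grimme, 1 atm) between the minima at the two ends of the path at ωB97M-V/def2-TZVP//B3LYP-D3(BJ)/def2-SVP in the gas phase. The climb to the saddle point comes to a 43.6 kcal/mol barrier in free energy (low modes after Grimme, 1 atm) above the minimum at the reactant end of the path at ωB97M-V/def2-TZVP//B3LYP-D3(BJ)/def2-SVP in the gas phase. The blind forecast of 36.0 kcal/mol for the barrier in free energy (low modes after Grimme, 1 atm) above the minimum at the reactant end of the path at ωB97M-V/def2-TZVP//B3LYP-D3(BJ)/def2-SVP in the gas phase came out 7.6 kcal/mol too low.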